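The ring in which the bonds change is best read from the drawing: `Clc1ccccc1[N:8]=[N+:9]=[N-:4].O=C1OC(=O)[CH:7]=[CH:1]1>>O=C1OC(=O)[C@H:7]2[N:4]=[N:9][N:8](c3ccccc3Cl)[C@@H:1]12`. At the saddle point it holds five atoms: N8, N9, N4, C7 and C1. As drawn, from left to right, this step is a 1,3-dipolar cycloaddition of an azide to an alkene. N8 carries the chlorophenyl group, whose chlorine stands on the ring carbon next to the one bearing N8. C1 and C7 are the two doubly bonded carbons of the ring with the two carbonyl groups. Two bonds form, N8-C1 and N4-C7. C1-C7 drops to a single bond, and N8-N9 drops to a single bond as well.

Anyone planning this step has plain questions. How high is the barrier? How much energy does the step give back? How far do those two numbers differ from one level to another? The structures of the saddle point and of the minima on both sides were optimised at B3LYP-D3(BJ)/def2-SVP, and every other level here is a single point on those structures. The level is B3LYP-D3(BJ)/def2-SVP in the gas phase, the energies are given in electronic energy and a barrier is counted from the separated molecules, unless something else is named. The barrier comes out as an 8.0 kcal/mol barrier above the separated molecules, in electronic energy at B3LYP-D3(BJ)/def2-SVP in the gas phase. The whole step has a -22.3 kcal/mol reaction energy between the separate, relaxed molecules of the two sides, in electronic energy at B3LYP-D3(BJ)/def2-SVP in the gas phase.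

What becomes of these two numbers with the dispersion term taken out of the energy? That single point has a 17.6 kcal/mol barrier above the separated molecules, in electronic energy at B3LYP/def2-SVP//B3LYP-D3(BJ)/def2-SVP in the gas phase. For the whole step it has a -14.1 kcal/mol reaction energy between the separate, relaxed molecules of the two sides, in electronic energy at B3LYP/def2-SVP//B3LYP-D3(BJ)/def2-SVP in the gas phase. At B3LYP-D3(BJ)/def2-SVP, in electronic energy, the D3(BJ) dispersion term lowers the barrier, counted from the separated molecules, by 9.6 kcal/mol.

Now comes a change of basis set, with the dispersion term kept in. What does the barrier come to there? This single point has a 12.4 kcal/mol barrier above the separated molecules, in electronic energy at B3LYP-D3(BJ)/def2-TZVP//B3LYP-D3(BJ)/def2-SVP in the gas phase. The whole step comes to a -16.2 kcal/mol reaction energy between the separate, relaxed molecules of the two sides, in electronic energy at B3LYP-D3(BJ)/def2-TZVP//B3LYP-D3(BJ)/def2-SVP in the gas phase. Set against B3LYP-D3(BJ)/def2-SVP, B3LYP-D3(BJ)/def2-TZVP//B3LYP-D3(BJ)/def2-SVP raises the barrier, counted from the separated molecules, by 4.4 kcal/mol; both barriers are in electronic energy in the gas phase.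

One level remains, with another functional on that basis set. Here the calculation has a 16.3 kcal/mol barrier above the separated molecules, in electronic energy at M06-2X/def2-TZVP//B3LYP-D3(BJ)/def2-SVP in the gas phase. For the whole step, this single point has a -21.5 kcal/mol reaction energy between the separate, relaxed molecules of the two sides, in electronic energy at M06-2X/def2-TZVP//B3LYP-D3(BJ)/def2-SVP in the gas phase. Set against B3LYP-D3(BJ)/def2-SVP, M06-2X/def2-TZVP//B3LYP-D3(BJ)/def2-SVP raises the barrier, counted from the separated molecules, by 8.3 kcal/mol; both barriers are in electronic energy in the gas phase.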